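`CC(=O)/[N:2]=[C:3](\[S-])[NH3+:4].[OH2:1]`

You have four bonds to deal with in this step: H4-O1 and N2-H1 have to form, H4-N4 and O1-H1 have to break. Take the reaction as drawn: `CC(=O)/[N:2]=[C:3](\[S-])[NH3+:4].[OH2:1]>>CC(=O)[NH:2][C:3](=S)[NH2:4].[OH2:1]`.

Read the left side with me. An acetyl group sits on N2, and N2 is drawn doubly bonded to C3. C3 also carries a sulfur with a negative charge and the nitrogen N4, which bears a positive charge and three hydrogens, H4 among them. N2 has no hydrogen at all on this side. The second partner is a single water molecule, with O1 holding H1. The left-hand molecule carries both charges, and they cancel; the molecules on the right carry none.

Now read the right side. N2 carries the former H1, N4 has two hydrogens and no charge, and the sulfur is drawn doubly bonded to C3. N2-C3 drops to a single bond. O1 is still in a water molecule, but it now holds the former H4 in place of H1. So the water hands one hydrogen to one nitrogen, takes another from the other nitrogen, and comes out as water again.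

The step drawn here, read from left to right, is a proton transfer step of an addition of a nitrogen nucleophile to a heterocumulene (the proton moves in the zwitterion over one relay molecule).

For the walk along the path you need two conventions. Barriers are counted from the complex of the two partners; unless something else is named they are given in electronic energy, in a conductor-like polarizable continuum model of water, at B3LYP-D3(BJ)/ma-def2-SVP (with p functions on hydrogen); the geometries were optimised in that medium too. The bond orders are of Wiberg's kind, in the IAO basis.

Keep your eye on the two hydrogens in play, H1 on O1 and H4 on N4. 24% into the stretch of the path in which the bonds change, the electronic energy at B3LYP-D3(BJ)/ma-def2-SVP (with p functions on hydrogen) in a conductor-like polarizable continuum model of water stands at 5.3 kcal/mol above the complex of the two partners; H4-O1 is 1.56 Å long (bond order 0.17), N2-H1 is 1.55 Å long (0.23), H4-N4 is 1.07 Å long (0.71), O1-H1 is 1.02 Å long (0.65).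

Where does the transition state lie? The transition state comes at 37% of the stretch of the path in which the bonds change.

How high is it? The calculation gives a barrier of 11.1 kcal/mol above the complex of the two partners, in electronic energy at B3LYP-D3(BJ)/ma-def2-SVP (with p functions on hydrogen) in a conductor-like polarizable continuum model of water. Beside it stands a barrier of 13.9 kcal/mol above the complex of the two partners, in electronic energy at ωB97M-V/def2-TZVP//B3LYP-D3(BJ)/ma-def2-SVP (with p functions on hydrogen) in a conductor-like polarizable continuum model of water.

How far have the four bonds come by then? At the transition state the four forming and breaking bonds stand, on average, at 43% of their change in bond order; under 40% counts as early and over 60% as late, so it is central; the per cent of the stretch measures something else, the place on the way.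

And do they change together or one after the other? Along the path H4-O1 and H4-N4 change together, and along the path N2-H1 and O1-H1 change together. The path runs in one stage.

Now take the two bonds that have to form, H4-O1 and N2-H1, and the two that have to break, H4-N4 and O1-H1. 50% into the stretch of the path in which the bonds change, the electronic energy at B3LYP-D3(BJ)/ma-def2-SVP (with p functions on hydrogen) in a conductor-like polarizable continuum model of water stands at 2.9 kcal/mol above the complex of the two partners; H4-O1 is 1.04 Å long (bond order 0.63), N2-H1 is 1.06 Å long (0.70), H4-N4 is 1.51 Å long (0.25), O1-H1 is 1.50 Å long (0.18).

At 50% of that stretch the path is not yet at its end: the energy there lies 22.5 kcal/mol above the minimum at the product end of the path. For the whole step the calculation finds a reaction energy between the minima at the two ends of the path, in electronic energy at B3LYP-D3(BJ)/ma-def2-SVP (with p functions on hydrogen) in a conductor-like polarizable continuum model of water that comes to -19.6 kcal/mol.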